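`CC(=O)c1ccc([C@H:3]2[CH2:6][CH:9]=[N:5]2)cc1`

C6-C3 breaks, C6-C9 rises to a double bond, N5-C3 rises to a double bond, and C9-N5 drops to a single bond. The whole change is written `CC(=O)c1ccc([C@H:3]2[CH2:6][CH:9]=[N:5]2)cc1>>CC(=O)c1ccc(/[CH:3]=[N:5]\[CH:9]=[CH2:6])cc1`.

The reactant, `CC(=O)c1ccc([C@H]2CC=N2)cc1`, holds a four-membered ring of three carbon atoms and one nitrogen atom. In its labelled form, `CC(=O)c1ccc([C@H:3]2[CH2:6][CH:9]=[N:5]2)cc1`, the ring runs from C3 to C6, on to C9, on to N5 and back to C3. C3 is the saturated carbon on nitrogen. It carries one hydrogen and an aryl group, and it is the one stereocentre of the molecule as drawn. C6 is a methylene group between C3 and C9. C9 carries one hydrogen, and N5 carries no substituent. The aryl group is a benzene ring joined to C3 through one of its carbons, with an acetyl group at the para position. C3 is thus the one ring atom that bears a group other than hydrogen. The benzene ring and the acetyl group are drawn the same on both sides of the reaction.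

The product is `C=C/N=C\c1ccc(C(C)=O)cc1`, labelled `CC(=O)c1ccc(/[CH:3]=[N:5]\[CH:9]=[CH2:6])cc1`. The four ring atoms now form an open chain in the order C3, N5, C9, C6, and the benzene ring is the one ring left in the molecule. The aryl group stays on C3, which also keeps its hydrogen, at one end of the chain. N5 stands between C3 and C9, and C9 keeps its hydrogen. C6 is the methylene group at the other end of the chain. The acetyl group stays at the para position of the benzene ring. As drawn, the aryl group and C9 stand on the same side of the double bond at N5, and the stereocentre at C3 is gone in the product.

As drawn, this reaction is a four-electron ring opening of a 1-azetine; a card of that class is counted over 44 such reactions that we have computed ourselves, each with a path that joins its two ends; all of them are computed here along the path that forms the new carbon-nitrogen double bond in the (Z) form, and start from a 1-azetine with a group at position 4, the saturated carbon on nitrogen. Energies are electronic energies at ωB97M-V/def2-TZVP//B3LYP-D3(BJ)/def2-SVP in the gas phase; a barrier counts from the minimum at the reactant end of the path. From 35.7 kcal/mol to 42.9 kcal/mol run the middle eight tenths of the card's barriers; the median of all is 39.2 kcal/mol. As an estimate for a member left out, the median of the others has a mean absolute error of 1.9 kcal/mol; for 68% of the members it lies within two kcal/mol. The card's estimate for this reaction, made without it, comes to 39.2 kcal/mol. Its calculated barrier is 38.9 kcal/mol. Among the card's barriers this one lies inside the span that holds eight of ten. At 0.3 kcal/mol too high, the estimate's miss is smaller than the card's mean error of 1.9 kcal/mol. At the saddle point, for C6-C3 the card's middle eight tenths run from 2.13 Å to 2.17 Å, the card's estimate is 2.16 Å, the calculated length 2.16 Å. Judged by how far the bond changes have come, the transition state is central.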